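`[H]/N=[C:7](/N)[CH3:1].O=[C:9]=[O:2]`

Methyl carbon C1 and two nitrogens sit on C7, and C9 carries only its two oxygens: `[H]/N=[C:7](/N)[CH3:1].O=[C:9]=[O:2]>>[H]/N=[C:7](/N)[O:2][C:9](=O)[CH3:1]`. A class here gathers steps in which the same bonds change; in this step a carbon-carbon bond forms, a carbon-oxygen bond forms, a carbon-carbon bond breaks and a carbon-oxygen double bond becomes a single bond; its fellow members are steps that start from two molecules, from a public data set, recomputed here. Of a structure only the changing bonds, and which of them have an atom in common, decide on membership; 10 non-hydrogen atoms is the largest member's size. Notes on the partners: the molecule holding C7 is acetamidine, `[H]/N=[C:7](\[CH3:1])N`, its imine nitrogen bearing one hydrogen and its amino nitrogen two. C1 is the carbon of the methyl group, with three hydrogens on it. The other partner is carbon dioxide, `O=[C:9]=[O:2]`, with O2 double-bonded to C9; the other oxygen carries no label. Two molecules go in, one comes out, and the drawing has no formal charges on either side. Now the bonds. C1-C7 breaks, and C1-C9 forms, so the methyl group moves from C7 onto C9. C7-O2 forms, and C9-O2 drops to a single bond. At the saddle point C1, C7, O2 and C9 make up a ring of four atoms. New in the product, `[H]/N=[C:7](/N)[O:2][C:9]([CH3:1])=O`: C7 now bears O2 where it bore C1, O2 links C7 to C9, and C9 bears C1 and a double-bonded oxygen, an acetyl group on O2. On geometries from B3LYP-D3(BJ)/def2-SVP throughout: electronic energies in the gas phase, with barriers from the separated molecules. 95.4 kcal/mol at B3LYP/def2-SVP, 91.1 kcal/mol at B3LYP-D3(BJ)/def2-SVP: this step's barrier moves by -4.3 kcal/mol between the two. Of its class 73 steps are computed alike: for them that move has a median of -5.4 kcal/mol, and eight of ten lie between -7.3 kcal/mol and -4.3 kcal/mol: this step lies at the upper edge of that span. Take the barrier at B3LYP/def2-SVP of a next step computed alike and add the median of its class; the barrier at B3LYP-D3(BJ)/def2-SVP should lie within 1.9 kcal/mol of that: eight of ten or more of the counted steps lay inside. Left as it stands, this step's 95.4 kcal/mol at B3LYP/def2-SVP lies 4.3 kcal/mol from its barrier at B3LYP-D3(BJ)/def2-SVP; with the median added the sum reads 90.0 kcal/mol and misses by 1.1 kcal/mol: within the allowance. This step belongs to the 73 steps counted.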